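What sits on or next to the reacting atoms in `N/[N:3]=[N:4]/[CH2:5][C:6](N)=O>>N[N:3]([N:4]=[CH2:5])[C:6](N)=O`? On N3 you find an amino group, and N3 is joined by a double bond to N4, so the molecule opens with a chain of three nitrogens. Neither N3 nor N4 carries a hydrogen. N4 bears the methylene carbon C5, with its two hydrogens, and C5 is bonded to C6, the carbon of an amide group, which carries a doubly bonded oxygen and a second amino group. And what has to change? A carbon-nitrogen bond forms, a carbon-carbon bond breaks, a carbon-nitrogen single bond becomes a double bond and a nitrogen-nitrogen double bond becomes a single bond: this pattern the step shares with the other members of its class, steps that start from one molecule, all from a public data set, all recomputed at one level. The sorting looks at the changing bonds and at which of them share an atom, at nothing beyond in the molecule; the members hold up to 10 non-hydrogen atoms.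

Which atoms take part here? Four of them: C5, C6, N3 and N4. You can read two of the changes off the skeleton: C5-C6 breaks and C6-N3 forms. The other two lie along the chain: C5-N4 rises to a double bond and N3-N4 drops to a single bond. At the saddle point these reacting atoms form a ring of four atoms. What is new in the product, `[CH2:5]=[N:4][N:3](N)[C:6](N)=O`? N3 now bears the amide group beside its amino group and N4, and C5 stands as a methylene end on N4.

One level throughout, B3LYP-D3(BJ)/def2-SVP, gas phase, geometries and harmonic frequencies included; in this class one molecule passes through the saddle point; each barrier is taken from the minimum at the reactant end of the path. The energy that vibrations keep at absolute zero, the zero-point energy, differs between starting point and saddle point: that difference is added to the electronic barrier. This step's barrier is 68.9 kcal/mol in electronic energy and 66.6 kcal/mol with zero-point energy: a correction of -2.3 kcal/mol. 31 of this class's steps give a median correction of -2.1 kcal/mol; their middle four fifths span -2.9 kcal/mol to -1.4 kcal/mol; the step told here lies inside that range. On a further step of the class take 2.1 kcal/mol off the electronic barrier and keep a margin of 0.8 kcal/mol: that held in at least four of five counted steps. What the median correction gives here, 66.8 kcal/mol, misses the computed 66.6 kcal/mol by 0.2 kcal/mol: inside the margin.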